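Student: When people quote "the barrier" of a step like this one, which number do they mean?

Tutor: Take the structures as drawn first: `Cc1cc(-n2cncc2C)cc2cc[c:2]([O-:7])nc12.[CH3:8][Cl:5]>>Cc1cc(-n2cncc2C)cc2cc[c:2]([O:7][CH3:8])nc12.[Cl-:5]`. On the left, O7 bears the formal negative charge and sits on C2, a ring carbon with the ring nitrogen as its neighbour. In the other reactant, C8 is a methyl carbon bearing Cl5. In the products, O7 is bonded to C8 and Cl5 stands alone as chloride. The new bond O7-C8 forms and C8-Cl5 breaks.

The step is a substitution of halide by an aryloxide.

This one saddle point carries several numbers, each of them correct. So let us ask two plain questions. Which kind of energy is being quoted? And what serves as its zero?

We need a convention to begin with: gas-phase electronic energy is meant, measured from the separated molecules, except where stated. Both energies and geometries come from a neural network potential, OrbMol v2.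

On that footing, this step has a barrier of 6.4 kcal/mol in electronic energy above the separated molecules. The barrier belongs to one starting conformer.

Now change the kind of energy. The treatment of low modes after Grimme gives each vibration an entropy between that of a harmonic oscillator and that of a free rotor, the softer vibrations lying closer to the rotor, while zero-point energy and enthalpy stay harmonic. With that treatment, this step has a barrier of 18.2 kcal/mol in free energy (298 K and 1 atm, low modes after Grimme) above the separate molecules. Put as a shift, the barrier measured from the separated molecules climbs by 11.8 kcal/mol once free energy replaces electronic energy.

Next, where does the count begin? Two partners offer two zeros: the molecules apart, or the two held together in one minimum. Beside our first figure stands a barrier of 16.9 kcal/mol in electronic energy above the two partners' complex. Put as a gap, the electronic barrier is 10.5 kcal/mol higher from the two partners' complex than from the isolated molecules. The counterpart of that figure for the other kind of energy is a barrier of 18.3 kcal/mol in free energy above the partners' complex. The potential approximates ωB97M-V with def2-TZVPD.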